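Take the reaction `c1c[c:3]([N:2]=[N+:4]=[N-:1])[n:9]cc1C1CCCC1>>c1c[c:3]2[n:2][n:4][n:1][n:9]2cc1C1CCCC1`: which bonds have to be made and broken? One bond has to be made, N9-N1, and no bond has to break outright. Other bonds change their character: C3-N2 gains double-bond character, N2-N4 drops to a single bond in the product's Kekulé form, and N4-N1, though still double in that form, loses double-bond character as it becomes part of an aromatic ring.

Now read the left side with me. You have a six-membered pyridine ring with one ring nitrogen, N9. Its neighbour C3 carries the azide chain, which runs N2, N4, N1. N4 bears the formal positive charge and N1 the formal negative charge. A cyclopentyl group stands on the ring carbon opposite C3; that group has no label, and none of its bonds is among those that change.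

Where does the chain end up? Look at the right side. N1 has one neighbour on the left, N4, and two on the right, N4 and N9. N9 has two neighbours on the left, C3 and a ring carbon, and three on the right. The end of the chain has become bonded to the ring nitrogen, so a new ring closes. That ring holds five atoms, C3, N2, N4, N1 and N9, and four of them are nitrogen. It shares C3 and N9 with the six-membered ring. The formal charges of N4 and N1 are gone as drawn, and the right side carries none.

Does anything enter or leave? Nothing does: you count the same atoms on both sides, one molecule on the left and one on the right.

How high is the barrier to this ring closure?

Energies are electronic, at B3LYP-D3(BJ)/def2-SVP; the barrier is counted from the minimum at the reactant end of the path; each number in a solvent rests on single points at the gas-phase geometries and is set against the gas phase; 0.5 kcal/mol or less counts as about the same. The calculation gives this ring closure a barrier of 20.3 kcal/mol in the gas phase. Keep in view that N9-N1 is the one bond made in this step. For acetonitrile, the conductor-like model lowers the barrier by 1.6 kcal/mol; SMD lowers it by 2.3 kcal/mol. For toluene, the conductor-like model lowers the barrier by 0.8 kcal/mol; SMD lowers it by 1.4 kcal/mol. Of the two solvents in the conductor-like model, acetonitrile gives the lower barrier, by 0.8 kcal/mol. Charges are IAO charges. The labelled atoms are C3, the ring carbon that bears the azide chain, N9, the ring nitrogen bonded to it, and the chain nitrogens N2, N4 and N1, and at them N9-N1 forms, C3-N2 gains double-bond character and N4-N1 loses double-bond character. At the transition state the labelled atoms bear 0.37 e less charge, signs aside, than at the reactant end of the path. Of every 100 steps computed alike whose labelled atoms bear over 0.10 e less charge, signs aside, at the transition state, acetonitrile in the conductor-like model lowers the barrier in 31, leaves it about the same in 35 and raises it in 34: this step is one of the 31 with the lower barrier; in SMD acetonitrile lowers this step's barrier.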